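Question: for the step `C[C:9](C)=[N:3][C@@H:6](O)[NH:5]C>>C[C:9](C)(/[N:3]=[CH:6]/O)[NH:5]C`, what would one forecast from the structures alone for the barrier, for the two partial bond lengths and for the position of the transition state, and what does the calculation give for each?

On seeing the structures, the forecaster thought of a methylamino group that walks across a three-atom unit. In the reactant `C[NH:5][C@H:6](O)[N:3]=[C:9](C)C` the nitrogen N5 is bonded to C6, the carbon that also bears the hydroxyl group. In the product `C[NH:5][C:9](C)(C)/[N:3]=[CH:6]/O` it is bonded to C9, the carbon with the two methyl groups. C6-N5 breaks and N5-C9 forms. C9-N3 drops to a single bond and C6-N3 rises to a double bond. Both bonds that are made or lost end on N5, so the reacting atoms C6, N3, C9 and N5 close a ring of four atoms at the saddle point.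

The forecaster reasoned that a cyclic arrangement of this size is costly to reach. It reasoned also that the shift of a saturated group across such a bridge gains little help from the orbitals. The barrier should therefore lie well above those of simple additions or proton transfers. Two things were expected to temper it. The lone pair on N5 could attack C9 while the old bond stretches. The hydroxyl group could push electron density toward C6 and steady the carbon that is left behind. The forecaster concluded that the barrier would stay under the cost of a plain dissociation. The forecaster judged the two sides of the step to be roughly balanced in energy. With that balance and a symmetric-looking geometry, the transition state should be central. Both partial bonds were expected to be of similar length, with the breaking one expected to be a little shorter than the forming one. The forecaster argued that the breaking bond starts from a complete single bond, and that the forming bond would approach a carbon that is still largely planar.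

Now the geometry of the optimised saddle point, beginning with the new bond. The calculation finds N5-C9 measuring 1.82 Å at the transition state, against N5-C9 measuring 1.47 Å at the product end of the path. The blind forecast of 2.05 Å for N5-C9 at the transition state is 0.23 Å longer than the calculated value. The old bond starts with C6-N5 measuring 1.45 Å at the reactant end of the path, and the saddle point has C6-N5 measuring 1.61 Å at the transition state. For this distance, the forecast of 1.95 Å for C6-N5 is 0.34 Å longer than the calculated value.

How far have the bonds come at that point? A convention is needed for this: bond orders are Wiberg bond orders in the IAO basis and charges are IAO charges, at B3LYP-D3(BJ)/def2-SVP. By that count N5-C9 has covered 58% of the way to its product bond order at the transition state, while C6-N5 has covered 23% of the way to its product bond order. Over both, the two forming and breaking bonds have made 40% of their change in bond order on average. On the position along the path, the blind forecast that the transition state would be central holds: this is a central transition state.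

The energy remains. As to conventions, the level is ωB97M-V/def2-TZVP//B3LYP-D3(BJ)/def2-SVP in the gas phase and the energies are given in electronic energy, unless something else is named; a barrier is counted from the minimum at the reactant end of the path. The climb to the four-membered saddle point comes out as a barrier of 49.1 kcal/mol in electronic energy above the minimum at the reactant end of the path at ωB97M-V/def2-TZVP//B3LYP-D3(BJ)/def2-SVP in the gas phase. Set beside this number, the blind forecast of 42.0 kcal/mol for the barrier in electronic energy above the minimum at the reactant end of the path at ωB97M-V/def2-TZVP//B3LYP-D3(BJ)/def2-SVP in the gas phase lies 7.1 kcal/mol under the calculated value.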